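`COc1ccc(/[CH:3]=[CH:6]/[CH2:1][S:7][C:9]#[N:8])cc1`

Note to self, start with the groups: a para-methoxyphenyl ring sits on C3 and a thiocyanate group sits on C1 through S7, in `COc1ccc(/[CH:3]=[CH:6]/[CH2:1][S:7][C:9]#[N:8])cc1>>COc1ccc([C@H:3]([CH:6]=[CH2:1])[N:8]=[C:9]=[S:7])cc1`. As drawn, from left to right, this step is a [3,3]-sigmatropic rearrangement of an allylic cyanate or thiocyanate to an isocyanate or isothiocyanate.

The reactant is a chain of three carbons with the thiocyanate group at one end and the aryl ring at the other. C3 carries the ring and one hydrogen, and a double bond, drawn trans, joins it to C6, which carries one hydrogen. C1 is a methylene carbon between C6 and S7. S7 has two single bonds, one to C1 and one to C9, and a triple bond joins C9 to N8. N8 is the end of the chain and carries nothing else. The methoxy group stands para on the ring, and neither it nor the ring carbons are among the reacting atoms. As drawn, the reactant has no stereocentre.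

One bond forms, one breaks, and four change order as drawn. S7-C1 breaks and N8-C3 forms. C6-C3 drops to a single bond, and C1-C6 rises to a double bond. Inside the thiocyanate group, C9-S7 rises to a double bond, and N8-C9 goes from a triple to a double bond. At the saddle point the reacting atoms form a ring of six atoms: C3, C6, C1, S7, C9 and N8. In the product `[CH2:1]=[CH:6][C@H:3]([N:8]=[C:9]=[S:7])c1ccc(OC)cc1`, C3 is a stereocentre, drawn with one configuration: it bears the aryl ring, one hydrogen, N8 of the new isothiocyanate group and C6 of a new terminal vinyl group.

On geometries from B3LYP-D3(BJ)/def2-SVP throughout: electronic energies in the gas phase, with barriers from the reactant at its lowest located minimum. +0.3 kcal/mol: by so much this step's barrier moves from M06-2X/def2-TZVP, 24.8 kcal/mol, to ωB97M-V/def2-TZVP, 25.1 kcal/mol. In its class, 165 steps computed alike, the same change comes to -2.2 kcal/mol in the median and to between -2.8 kcal/mol and -1.1 kcal/mol in eight of ten: this step lies over the upper end of that span. Add the class's median to a barrier at M06-2X/def2-TZVP: in eight of ten or more of these steps the sum lay within 1.1 kcal/mol of the barrier at ωB97M-V/def2-TZVP; on a next step of the class allow for as much. Tried on this step: 22.6 kcal/mol expected, 25.1 kcal/mol found at ωB97M-V/def2-TZVP: off by 2.5 kcal/mol, outside the allowance.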